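In the aldehydes `[O:6]=[CH:2]c1cccc(C(F)(F)F)c1` and `COc1ccccc1[CH:2]=[O:6]`, an aryl group sits directly on the carbonyl carbon C2, and the oxygen of that carbonyl is O6. Both meet the same ketene, `O=[C:7]=[CH:5]Cl`, in which C5 carries the chlorine and C7 is the central carbon. C5-C2 and C7-O6 form, and C5-C7 and C2-O6 each drop to a single bond. The product in both reactions is a four-membered lactone ring.

One change separates the two reactions: the group on C2 is 3-(trifluoromethyl)phenyl in one member and 2-methoxyphenyl in the other. C2 gains a bond, and the aryl ring stands right beside it. The methoxy group sits ortho on that ring and the trifluoromethyl group meta, both relative to the ring carbon bonded to C2.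

The forecaster reasoned that O6 would attack C7 as a nucleophile. A richer carbonyl oxygen should then give a lower barrier. One would expect the ortho methoxy group to raise the electron density at O6 by donation through the ring. The forecaster reasoned that the meta trifluoromethyl group would lower that density by inductive withdrawal. The forecaster expected the 2-methoxyphenyl member to have the lower barrier despite some cost at the ortho position. The forecaster guessed a definite size for the gap as well.

The level is ωB97M-V/def2-TZVP//B3LYP-D3(BJ)/def2-SVP in the gas phase and the energies are given in electronic energy, unless something else is named; a barrier is counted from the separated molecules. The blind forecast that the 2-methoxyphenyl member would have the lower barrier holds: the barrier in electronic energy above the separated molecules at ωB97M-V/def2-TZVP//B3LYP-D3(BJ)/def2-SVP in the gas phase for the 2-methoxyphenyl member, 13.0 kcal/mol, is lower than that for the 3-(trifluoromethyl)phenyl member, 16.4 kcal/mol. On the size of the gap, the blind forecast of 3.0 kcal/mol for the gap by which the 2-methoxyphenyl member would lie below the other, both barriers taken in electronic energy above the separated molecules at ωB97M-V/def2-TZVP//B3LYP-D3(BJ)/def2-SVP in the gas phase, came out 0.4 kcal/mol too small, which counts as a hit. Going from the 3-(trifluoromethyl)phenyl group to the 2-methoxyphenyl group on C2, the barrier in electronic energy above the separated molecules at ωB97M-V/def2-TZVP//B3LYP-D3(BJ)/def2-SVP in the gas phase of the 2-methoxyphenyl member lies 3.4 kcal/mol below that of the 3-(trifluoromethyl)phenyl member.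

The transition states come next. By bond order is meant the Wiberg bond order in the IAO basis, by charge the IAO charge, at B3LYP-D3(BJ)/def2-SVP. The varied group stands on C2, and the bond that forms at C2 is C5-C2; the other forming bond is C7-O6. The optimised structures show lengths of 2.58 Å for C5-C2 and 1.64 Å for C7-O6 at the transition state of the 3-(trifluoromethyl)phenyl member, beside lengths of 2.60 Å for C5-C2 and 1.59 Å for C7-O6 at the transition state of the 2-methoxyphenyl member. The two members are about the same in the C5-C2 distance, the charge on C5, the charge on C7, the charge on C2 and the charge on O6, all at the transition state. C7-O6 at the transition state of the 3-(trifluoromethyl)phenyl member, 1.64 Å, is longer than that bond at the transition state of the 2-methoxyphenyl member, 1.59 Å.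

Each member can then be read on its own for how far its two bonds have come. At the transition state of the 3-(trifluoromethyl)phenyl member, C7-O6 is further along than C5-C2, and at the transition state of the 2-methoxyphenyl member, C5-C2 is less advanced than C7-O6. The transition state is early in both members.

The step ends in the lactone. The reaction energy in electronic energy between the separate, relaxed molecules of the two sides at ωB97M-V/def2-TZVP//B3LYP-D3(BJ)/def2-SVP in the gas phase for the 3-(trifluoromethyl)phenyl member, -34.8 kcal/mol, is higher than that for the 2-methoxyphenyl member, -37.1 kcal/mol. For the method that supplied the geometries, the barrier in electronic energy above the separated molecules at B3LYP-D3(BJ)/def2-SVP in the gas phase for the 2-methoxyphenyl member, 6.5 kcal/mol, is lower than that for the 3-(trifluoromethyl)phenyl member, 9.8 kcal/mol.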